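How far does the barrier of this step differ from one level of theory to the next?

Let us start with the structures, before any energy, and look at the reaction as drawn: `C[C@@H:3]([CH:4]=[CH2:1])[O:6][C:9](C)=[NH:5]>>C/[CH:3]=[CH:4]/[CH2:1][NH:5][C:9](C)=[O:6]`. On the left, C3 carries a methyl group and a hydrogen and is joined to O6. Its neighbour C4 is double-bonded to the terminal carbon C1. O6 leads on to C9, which carries another methyl group and is double-bonded to N5, and N5 carries a hydrogen. On the right, N5 is attached to C1, and O6 is a carbonyl oxygen on C9.

Reading across the arrow, N5-C1 forms and O6-C3 breaks. C9-O6 rises to a double bond and N5-C9 drops to a single bond. In the carbon chain, C3-C4 rises to a double bond and C4-C1 drops to a single bond. As drawn, from left to right, this step is a [3,3]-sigmatropic rearrangement of an allylic imidate to an amide (the Overman type). At the saddle point, the reacting atoms form a ring of six atoms, in a chair.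

The saddle point and the minima on both sides were optimised at B3LYP-D3(BJ)/def2-SVP, and each other level here is a single point on those structures. Here the level is B3LYP-D3(BJ)/def2-SVP in the gas phase, energies are told in electronic energy and a barrier is measured from the reactant at its lowest located minimum, save where something else is named. So there are two things to ask. What does each other level do to the barrier? And how high is the barrier at each level?

Begin with the level that changes the basis set alone: with B3LYP-D3(BJ)/def2-SVP as the reference, B3LYP-D3(BJ)/6-31G(d)//B3LYP-D3(BJ)/def2-SVP gives a barrier, counted from the reactant at its lowest located minimum, that is 1.1 kcal/mol lower, in electronic energy in the gas phase. Now take the level with a different functional and a different basis set: with B3LYP-D3(BJ)/def2-SVP as the reference, M06-2X/6-311+G(d,p)//B3LYP-D3(BJ)/def2-SVP gives a barrier, counted from the reactant at its lowest located minimum, that is 6.0 kcal/mol higher, in electronic energy in the gas phase.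

Next, the height of the barrier itself, starting from the reference. Level after level on the same structures (the saddle point and the minima on both sides, from B3LYP-D3(BJ)/def2-SVP), the barrier in electronic energy above the reactant at its lowest located minimum in the gas phase reads 35.3 kcal/mol at B3LYP-D3(BJ)/def2-SVP, 34.2 kcal/mol at B3LYP-D3(BJ)/6-31G(d) and 41.3 kcal/mol at M06-2X/6-311+G(d,p).

One question remains, and it concerns the product against the reactant: what is the energy of the whole step at each level? The calculation arrives at a reaction energy that comes to -18.6 kcal/mol in electronic energy between the reactant and the product, each at its lowest located minimum at B3LYP-D3(BJ)/def2-SVP in the gas phase. Next comes a reaction energy that comes to -17.6 kcal/mol in electronic energy between the reactant and the product, each at its lowest located minimum at B3LYP-D3(BJ)/6-31G(d)//B3LYP-D3(BJ)/def2-SVP in the gas phase. Last stands a reaction energy that comes to -15.7 kcal/mol in electronic energy between the reactant and the product, each at its lowest located minimum at M06-2X/6-311+G(d,p)//B3LYP-D3(BJ)/def2-SVP in the gas phase.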